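Student: If I see a barrier quoted for this nitrone and this alkyne, how much of that number belongs to the level of theory?

Tutor: Let us put the structures in front of us and come to your question from there. The step as drawn is `C/[N+:3]([O-:6])=[CH:4]/c1cccc(Cl)c1.FC[C:8]#[CH:7]>>C[N:3]1[O:6][CH:7]=[C:8](CF)[C@H:4]1c1cccc(Cl)c1`. On the left, N3 carries a methyl group and O6, and it is joined to C4, which holds one hydrogen and a chlorophenyl ring with its chlorine in the meta position. In the other molecule, C7 is the alkyne end with its hydrogen, and C8 bears the fluoromethyl group.

The step drawn here, read from left to right, is a 1,3-dipolar cycloaddition of a nitrone to an alkyne.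

Now compare the two sides. C4-C8 forms and O6-C7 forms, and these two new bonds close a five-membered ring of N3, O6, C7, C8 and C4. C4-N3 drops to a single bond. The triple bond C8-C7 is drawn as a double bond in the product. The methyl group stays on N3, the chlorophenyl ring on C4 and the fluoromethyl group on C8. At the saddle point, the reacting atoms form a ring of five atoms.

The saddle point and the minima on both sides were optimised at B3LYP-D3(BJ)/def2-SVP. The other two levels, B3LYP/6-31G(d) and M06-2X/6-31G(d), are single points on those geometries. That splits your question into three. How far does the barrier shift at each of these two levels? How high is it at each level? And what becomes of the reaction energy?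

Here the level is B3LYP-D3(BJ)/def2-SVP in the gas phase, energies are told in electronic energy and a barrier is measured from the separated molecules, save where something else is named.

Take the shifts one level at a time. Going from B3LYP-D3(BJ)/def2-SVP to B3LYP/6-31G(d)//B3LYP-D3(BJ)/def2-SVP, in electronic energy in the gas phase, raises the barrier, counted from the separated molecules, by 8.0 kcal/mol. Turning to the remaining level, going from B3LYP-D3(BJ)/def2-SVP to M06-2X/6-31G(d)//B3LYP-D3(BJ)/def2-SVP, in electronic energy in the gas phase, moves the barrier, counted from the separated molecules, by 0.7 kcal/mol: the two values count as about the same.

Now to the barriers themselves, where the barrier in electronic energy above the separated molecules in the gas phase, always with the saddle point and the minima on both sides as optimised at B3LYP-D3(BJ)/def2-SVP, comes to 6.5 kcal/mol at B3LYP-D3(BJ)/def2-SVP, 14.5 kcal/mol at B3LYP/6-31G(d) and 7.2 kcal/mol at M06-2X/6-31G(d).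

What separates the two sides of the equation? The calculation gives a reaction energy of -48.7 kcal/mol in electronic energy between the separate, relaxed molecules of the two sides at B3LYP-D3(BJ)/def2-SVP in the gas phase. The same two sides carry a reaction energy of -42.4 kcal/mol in electronic energy between the separate, relaxed molecules of the two sides at B3LYP/6-31G(d)//B3LYP-D3(BJ)/def2-SVP in the gas phase. Last in the row stands a reaction energy of -54.5 kcal/mol in electronic energy between the separate, relaxed molecules of the two sides at M06-2X/6-31G(d)//B3LYP-D3(BJ)/def2-SVP in the gas phase. Outside that comparison, ωB97M-V/def2-TZVP, which benchmarks usually find more accurate, gives this step a barrier of 11.4 kcal/mol and a reaction energy of -49.9 kcal/mol on the same geometries.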